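In `C[C@H]1[N:3]([CH2:5][CH2:7]C)[CH2:6]1>>C[C@H]1[N+:3]([CH2-:5])=[CH:6]1.C[CH3:7]`, C7-H6 forms, C7-C5 breaks and C6-H6 breaks. The steps of its class are taken from two public data sets and computed anew: those in which the same pattern of bonds between the same elements forms, breaks and changes in order. The reactant, `C[CH2:7][CH2:5][N:3]1[CH2:6][C@H]1C`, is an aziridine: a three-membered ring of N3, C6 and one further carbon. That further carbon bears a methyl group and a hydrogen and is a stereocentre as drawn; it stands outside the bonds that change in this step. C6 is a ring methylene, and H6 is one of its two hydrogens. N3 carries a propyl chain, which runs from C5, bonded to N3, through C7 to a terminal methyl group. C5 and C7 each bear two hydrogens. The atoms that take part in the change are therefore spread over the ring and the chain: H6 sits on a ring carbon, and C7 sits two carbons out along the chain from N3. At the saddle point the reacting atoms C5, C7, H6, C6 and N3 form a ring of five atoms. H6 ends on C7, which departs with its two hydrogens and its methyl group as ethane, `CC`. In the other product, `[CH2-:5][N+:3]1=[CH:6][C@H]1C`, the three-membered ring remains and N3-C6 rises to a double bond; N3 bears a formal positive charge, C5, a methylene end on N3, bears a formal negative charge, and C6 bears one hydrogen. Electronic energies in the gas phase, barriers from the minimum at the reactant end of the path; both levels on geometries from B3LYP-D3(BJ)/def2-SVP. At B3LYP/def2-SVP this step's barrier is 87.2 kcal/mol, at B3LYP-D3(BJ)/def2-SVP 87.5 kcal/mol: a move by +0.3 kcal/mol. Eight of ten of the 79 steps of its class computed alike show a move between -0.6 kcal/mol and +0.7 kcal/mol, with a median of -0.2 kcal/mol: this step lies inside that span. The class's median move, -0.2 kcal/mol, is small: what counts on a next step of this class computed alike is the allowance: the barrier at B3LYP/def2-SVP with the median added came within 0.9 kcal/mol of the barrier at B3LYP-D3(BJ)/def2-SVP in eight of ten or more of these steps. For this step the sum is 87.0 kcal/mol and the barrier at B3LYP-D3(BJ)/def2-SVP 87.5 kcal/mol: 0.5 kcal/mol apart, within the allowance; without the median added the miss is 0.3 kcal/mol; this step is one of the 79 steps counted. This step's barrier is better taken from ωB97M-V/def2-TZVP, which on the same geometries gives 96.9 kcal/mol.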